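In `C1CCC(C(=C1C)/[CH:8]=[CH:5]/C(/C=C/c1ccc(-n2ncnc2)cc1)=O)(C)C.[CH:6]1=[CH:7]C[CH:1]=[CH:4]1>>[C@H:1]12[CH:4]=[CH:6][C@H:7](C1)[C@H:8]([C@@H:5]2C(/C=C/c1ccc(cc1)-n1cncn1)=O)C1=C(CCCC1(C)C)C`, C8 of the substrate carries the trimethylcyclohexenyl ring, and C5 carries the ketone carbonyl group. Beyond the carbonyl group stands a second alkene, joined to a phenyl ring that bears a triazole. In the cyclopentadiene, a methylene carbon joins C1 and C7, and C4 and C6 lie between those two atoms. The bonds C8-C7 and C5-C1 form. C8-C5, C7-C6 and C4-C1 each drop to a single bond, and C6-C4 becomes double. The reaction is a Diels-Alder reaction.

The forecaster had the structures, the bonds that change, the method and what was asked, but no number. The forecaster reasoned that the ketone polarised the alkene and that C8 had the larger acceptor orbital coefficient. C8-C7 should therefore form ahead of C5-C1. The forecaster thought that the ring on C8 would resist close approach of the diene. The ring's alkene was expected to donate electron density toward C8 and to weaken the polarisation. Both effects should reduce the gap between the two forming bonds. The forecaster argued that this disubstituted and cross-conjugated alkene would react less readily than a simple enone. The forecaster reasoned that the step would give up conjugation between the alkene and both the ketone and the ring. A neural network potential named OrbMol v2 supplied both energies and geometries. The potential stands in for ωB97M-V with def2-TZVPD. A small network taught on related steps at the potential's target DFT level corrected geometries and energies alike.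

Bond orders (Wiberg) and charges come from GFN2-xTB. The optimised transition state has 2.15 Å for C8-C7 and 2.24 Å for C5-C1. The guess of 2.14 Å for C8-C7 was 0.01 Å too short. The guess of 2.45 Å for C5-C1 proved 0.21 Å too long. The two forming bonds carry a bond order of 0.36 for C8-C7 and a bond order of 0.30 for C5-C1. The alkene of the substrate shows a bond order of 1.40 for C8-C5. Within the cyclopentadiene the computation yields a bond order of 1.44 for C7-C6, a bond order of 1.40 for C6-C4 and a bond order of 1.47 for C4-C1. As for charge flow between the partners, the cyclopentadiene has given up electron density at the transition state, and the substrate has taken up electron density at the transition state. For comparison, the calculation yields C8-C7 at 1.57 Å at the path's product end and C5-C1 at 1.58 Å at the product end.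

Counting starts at the complex of both partners, in gas-phase electronic energy. The step requires a barrier that comes to 28.9 kcal/mol. The blind guess of 22.0 kcal/mol for the barrier was 6.9 kcal/mol too low. Across the step the calculation yields a -9.8 kcal/mol reaction energy, between the path's two minima. Only one starting arrangement and conformer of the partners was followed. The carbonyl group on the alkene lies away from the diene (exo), and the other approach is not told here.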